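`CCC[C:6](CCC)=[O+:4][O-:3]`

C6-O3 forms and C6-O4 drops to a single bond in `CCC[C:6](CCC)=[O+:4][O-:3]>>CCC[C:6]1(CCC)[O:4][O:3]1`. Both of these changes sit on C6. On the left, C6 carries two propyl chains and stands in a double bond to O4; O4 bears a formal plus charge and is bonded to O3, which bears a formal minus charge. The three atoms make an open chain there. On the right, C6 still carries both propyl chains, and O3 and O4 are each bonded to it, with O4 still bonded to O3. The propyl chains are drawn alike on both sides. The molecule on the right has a three-membered ring, and its atoms are all neutral as drawn.

As drawn, from left to right, this step is a closure of a carbonyl oxide to a dioxirane.

The drawing leaves open how the energy runs between these two structures: where the transition state lies, how high it stands, and how the ring compares in energy with the open chain. Two conventions apply from here on. Energies come with this one: the level is B3LYP-D3(BJ)/def2-SVP in the gas phase and the energies are given in electronic energy, unless something else is named; a barrier is counted from the minimum at the reactant end of the path. Bonds come with this one: by bond order is meant the Wiberg bond order in the IAO basis.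

Take C6 and O3, the pair that is bonded on the right. What distance and what energy does the path show for them? In the calculation, at 4% of the stretch of the path in which the bonds change the electronic energy at B3LYP-D3(BJ)/def2-SVP in the gas phase is 23.3 kcal/mol above the minimum at the reactant end of the path, with C6-O3 at 2.03 Å (bond order 0.35).

Where does the transition state lie? The transition state comes at 6% of the stretch of the path in which the bonds change.

How high does it stand? The calculation finds a 23.3 kcal/mol barrier in electronic energy above the minimum at the reactant end of the path at B3LYP-D3(BJ)/def2-SVP in the gas phase. Set beside that figure stands a 20.6 kcal/mol barrier in electronic energy above the minimum at the reactant end of the path at ωB97M-V/def2-TZVP//B3LYP-D3(BJ)/def2-SVP in the gas phase.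

How far has the bond change come at the transition state? Judged by how far the bond change has come at the transition state, 10% (under 40% early, over 60% late), the transition state is early; the per cent of the stretch says where it lies on the way, which is another measure. The path has a single stage.

The bond to keep in view is C6-O3. O3 is the atom with the formal minus charge on the left. Where does C6-O3 reach half of its change? C6-O3 reaches half of its change at 40% of the stretch of the path in which the bonds change.

On the right, O3 has two bonds, one to C6 and one to O4. Past the transition state, what distance and what energy do C6 and O3 show? Along the path, at 94% of the stretch of the path in which the bonds change the electronic energy at B3LYP-D3(BJ)/def2-SVP in the gas phase is 7.5 kcal/mol below the minimum at the reactant end of the path, with C6-O3 at 1.50 Å (bond order 0.87).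

The point at 94% of that stretch is not the path's end: its energy stands 12.6 kcal/mol above the minimum at the product end of the path. The step comes out with a -20.1 kcal/mol reaction energy in electronic energy between the minima at the two ends of the path at B3LYP-D3(BJ)/def2-SVP in the gas phase.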